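The bonds to be made and broken carry the atom labels of the drawn reaction: `Brc1ccc([C:7]([CH:5]=[C:10]=[O:4])=[O:9])cc1.CO[C:1]#[CH:2]>>CO[c:1]1[o:9][c:7](-c2ccc(Br)cc2)[cH:5][c:10](=[O:4])[cH:2]1`. The step drawn here, read from left to right, is a [4+2] cycloaddition of an alpha-oxoketene with an alkyne to a 4H-pyran-4-one.

Two bonds form, O9-C1 and C10-C2. The drawing shows no bond that breaks outright: every other change is one of bond order between atoms that stay joined. The alpha-oxoketene `[O:4]=[C:10]=[CH:5][C:7](=[O:9])c1ccc(Br)cc1` has a chain of three carbons. C7 is the ketone carbon; it carries O9 and a phenyl ring with bromine para to the point of attachment. C5, the middle carbon, bears one hydrogen. C10 is the ketene carbon and carries O4. In the alkyne `[CH:2]#[C:1]OC`, C1 bears a methoxy group through its oxygen, and C2 is the terminal carbon, with one hydrogen. The new bonds therefore join the ketone oxygen to the methoxy-bearing alkyne carbon and the ketene carbon to the terminal alkyne carbon.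

Within the oxoketene, O9-C7 drops to a single bond, C5-C10 drops to a single bond, and C7-C5 rises to a double bond. C1-C2, a triple bond in the alkyne, is a double bond in the product. O4-C10 is drawn as a double bond on both sides. The phenyl ring, its bromine and the methoxy group take part in none of these bond changes.

What is new in `CO[c:1]1[cH:2][c:10](=[O:4])[cH:5][c:7](-c2ccc(Br)cc2)[o:9]1` is a six-membered ring that holds O9 as its one oxygen, with C1 and C7 as its neighbours. C10 is now a ring carbon bearing O4 and bonded to C2.

Barriers from the separated molecules, in electronic energy, in the gas phase, on geometries optimised at B3LYP-D3(BJ)/def2-SVP. The barrier of this step: 2.6 kcal/mol at B3LYP-D3(BJ)/def2-SVP; 5.6 kcal/mol at B3LYP-D3(BJ)/def2-TZVP; the move, +3.0 kcal/mol. Its class, 47 steps computed alike, has a median of +3.4 kcal/mol for that change, with eight of ten from +2.9 kcal/mol to +4.1 kcal/mol: this step lies inside that span. What to allow for on a next step of this class computed alike: 0.7 kcal/mol around the barrier at B3LYP-D3(BJ)/def2-SVP with the class's median added, as in eight of ten or more of these steps. Held against this step: the sum, 6.0 kcal/mol, lies 0.4 kcal/mol from the barrier at B3LYP-D3(BJ)/def2-TZVP, 5.6 kcal/mol: inside the allowance.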